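Which bonds have to be made and broken in `C=[C:3](C(C)=O)[C:6]([OH:1])=[CH2:8]>>[H]/[O+:1]=[C-:6]\[CH2:8][C:3](=C)C(C)=O`, and what does this step cost?

C3-C8 has to be made and C6-C3 has to be broken. A carbon-carbon bond forms, a carbon-carbon bond breaks, a carbon-oxygen single bond becomes a double bond and a carbon-carbon double bond becomes a single bond: this step and the other members of its class, steps that start from one molecule, taken from a public data set and computed anew, share this pattern of bonds. Of a structure only the changing bonds, and which of them have an atom in common, decide on membership; 10 non-hydrogen atoms is the largest member's size. Now to the molecule itself. The reactant is a single open molecule with no ring, and its carbon skeleton is a branched diene. C6 carries the hydroxyl group through O1 and is joined by a double bond to the methylene end C8. C6 is also bonded to C3. C3 carries a second methylene end, through its own double bond, and an acetyl group, a carbonyl carbon bearing a methyl group. C6-C3 breaks, and the new bond C3-C8 forms. C6-C8 drops to a single bond, and C6-O1 rises to a double bond. At the saddle point, three of the four labelled atoms, C3, C6 and C8, form a ring, and O1 lies outside it. New in the product is C8 as a methylene group linking C3 and C6. C6 now has two neighbours, C8 and O1, and as drawn it bears a formal negative charge. O1 bears a formal positive charge and its hydrogen.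

B3LYP-D3(BJ)/def2-SVP, gas phase, for energies, geometries and harmonic frequencies alike; in this class one molecule passes through the saddle point, and both barriers count from the minimum at the reactant end of the path. To the electronic barrier is added the change in zero-point energy, the energy that a molecule's vibrations keep even at absolute zero. For this step the calculation gives 68.9 kcal/mol in electronic energy and 66.3 kcal/mol with zero-point energy: its correction is -2.6 kcal/mol. In the 65 steps counted for this class the median correction is -1.9 kcal/mol, four in five from -2.5 kcal/mol to -1.4 kcal/mol; this step's correction lies under that range. To estimate a further step of this class, take 1.9 kcal/mol off its electronic barrier and expect to be within 0.6 kcal/mol, as for at least four in five counted steps. The rule's answer for this step is 67.0 kcal/mol, the calculated barrier 66.3 kcal/mol; they part by 0.7 kcal/mol: outside the margin.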